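Look at the two structures with me. The forecaster's first thought was that two oxygen substituents should simply trade places between neighbouring carbons. You start from `CC(N)(OO)C(N)O` and you end at `CC(N)(O)C(N)OO`. In the labelled reaction, `C[C:2](N)([O:4]O)[CH:6](N)[OH:8]>>C[C:2](N)([OH:8])[CH:6](N)[O:4]O`, the hydroperoxy group sits on C2 through O4, and the hydroxyl group sits on C6 through O8. C2 also bears a methyl and an amino group, and C6 bears an amino group and a hydrogen. What has to happen? C2-O4 breaks and C6-O8 breaks, while C2-O8 forms and C6-O4 forms. The reacting atoms C2, O4, C6 and O8 make a ring of four atoms at the transition state.

How did the reasoning go from there? The forecaster pictured both oxygens bridging the carbon-carbon bond at once, each tied weakly to two carbons. It reasoned that such a four-centre exchange should be costly. The forecaster thought that the amino group on each carbon could take up some of the cationic character that would arise as the old bonds lengthen. That help was expected to ease the climb, but the forecaster judged that the climb would still be hard with no solvent around. For the position of the saddle point, the forecaster argued that the same groups merely swap carbons, so the energy change should be close to nothing. A transition state in the middle of the path was what it expected from that. For O8, it pictured an oxygen almost equidistant between the two carbons, and it guessed that the forming bond would be a little longer than the breaking one.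

Now to the calculation, and geometry comes before energy. Where does O8 begin? The optimised reactant has C6-O8 at 1.40 Å at the reactant end of the path. At the saddle point you find C6-O8 at 1.86 Å at the transition state. The forecast of 1.95 Å for C6-O8 was 0.09 Å too long, which counts as a hit. And the other arm of O8? The same structure shows C2-O8 at 1.96 Å. On this forming bond, the forecast of 2.05 Å for C2-O8 was 0.09 Å too long, which counts as a hit. The hydroperoxy oxygen O4 is the other bridge, and there C6-O4 at the transition state, 2.18 Å, is shorter than C2-O4, 2.35 Å.

How far has each bond come? You need a convention for that: bond orders are Wiberg bond orders in the IAO basis and charges are IAO charges, at B3LYP-D3(BJ)/def2-SVP. Among the two breaking bonds, C2-O4 has covered 92% of the way to its product bond order at the transition state, and C6-O8 has covered 57% of the way to its product bond order. Among the two forming bonds, C2-O8 has covered 32% of the way to its product bond order, and C6-O4 has covered 23% of the way to its product bond order. Over the whole ring, on average the four forming and breaking bonds stand at 51% of their change in bond order. Where on the path does that put the saddle point? The blind forecast that the transition state would be central holds: the saddle point is central.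

What do the charges on the oxygens look like? O4 carries a charge of -0.28 e on O4 at the reactant end of the path and a charge of -0.54 e on O4 at the transition state. O8 carries a charge of -0.53 e on O8 at the reactant end of the path and a charge of -0.65 e on O8 at the transition state.

That leaves the energies, and a word on how they are counted: unless something else is named, an energy here is an electronic energy at ωB97M-V/def2-TZVP on geometries from B3LYP-D3(BJ)/def2-SVP in the gas phase, and a barrier is counted from the minimum at the reactant end of the path. Between the two ends, the computed path has a reaction energy of -2.3 kcal/mol in electronic energy between the minima at the two ends of the path at ωB97M-V/def2-TZVP//B3LYP-D3(BJ)/def2-SVP in the gas phase. And how high is the climb? The swap has to pass a barrier of 65.3 kcal/mol in electronic energy above the minimum at the reactant end of the path at ωB97M-V/def2-TZVP//B3LYP-D3(BJ)/def2-SVP in the gas phase. The blind forecast of 42.0 kcal/mol for the barrier in electronic energy above the minimum at the reactant end of the path at ωB97M-V/def2-TZVP//B3LYP-D3(BJ)/def2-SVP in the gas phase was 23.3 kcal/mol too low.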